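`Fc1c(F)c(F)c([C@@:3]2([N+:6](=[O:4])[O-:9])CC[CH2:5]2)c(F)c1F`

The bond H5-O9 has to be made, and the bonds H5-C5 and C3-N6 have to be broken, in `Fc1c(F)c(F)c([C@@:3]2([N+:6](=[O:4])[O-:9])CC[CH2:5]2)c(F)c1F>>[O:4]=[N:6][OH:9].Fc1c(F)c(F)c([C:3]2=[CH:5]CC2)c(F)c1F`. As drawn, from left to right, this step is a five-centre loss of nitrous acid from a nitroalkane.

The reactant is a cyclobutane with two substituents on the ring carbon C3: a nitro group, attached through N6, and a benzene ring carrying five fluorine atoms. C3 bears no hydrogen. Its ring neighbour C5 is a methylene carbon, and H5 is one of the two hydrogens on C5. In the nitro group, N6 is joined to O4 by a double bond and to O9 by a single bond, with a formal positive charge on N6 and a formal negative charge on O9. The atoms H5, C5, C3, N6 and O9 make an unbroken chain in the reactant, with H5 and O9 at its two ends.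

The product side holds two separate neutral molecules. One is nitrous acid, which contains N6, O4, O9 and H5: H5 passes from C5 to O9, and N6 leaves C3 with both of its oxygen atoms. O9 is the hydroxyl oxygen of this molecule, and N6 and O9 carry no formal charge in it. The other molecule is a cyclobutene, in which C5-C3 rises to a double bond. One end of that double bond, C3, bears the fluorinated benzene ring; the other end, C5, bears one hydrogen.

Reaction energies are differences between the separate, relaxed molecules of the two sides; all energies are electronic energies in the gas phase; one set of geometries, optimised at B3LYP-D3(BJ)/def2-SVP, serves both levels. This step's reaction energy reads 17.3 kcal/mol at B3LYP/def2-SVP and 23.9 kcal/mol at B3LYP-D3(BJ)/def2-SVP; that is a shift of +6.6 kcal/mol. In this class, with 66 steps counted, the median shift is +4.7 kcal/mol and eight of ten fall between +3.8 kcal/mol and +6.8 kcal/mol; this step, one of those counted, lies inside that span. On a further step of the class, the estimate of the reaction energy at B3LYP-D3(BJ)/def2-SVP is the value at B3LYP/def2-SVP plus 4.7 kcal/mol, allowing 2.1 kcal/mol, that span's farthest reach from its median; what the margin covers is the shift's spread among the counted steps, not the error of either level. Applied to this step, the rule turns 17.3 kcal/mol into 22.0 kcal/mol (plus 4.7 kcal/mol), against 23.9 kcal/mol at B3LYP-D3(BJ)/def2-SVP; the difference, 1.9 kcal/mol, is inside the margin.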